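`C=[C:9]=[C:8]([C-:3]=[NH2+:2])[C:4](C)=O`

Look at C8 in `C=[C:9]=[C:8]([C-:3]=[NH2+:2])[C:4](C)=O`: it has three neighbours, the carbonyl carbon C4 of the acetyl group, the allene carbon C9, and C3. C4 bears the carbonyl oxygen and a methyl group. C9 is the central allene carbon, double-bonded to C8 and to a terminal methylene carbon. C3 has no hydrogen and carries the formal minus charge; it is singly bonded to C8 and double-bonded to N2, which has two hydrogens and carries the formal plus charge. The step as drawn: `C=[C:9]=[C:8]([C-:3]=[NH2+:2])[C:4](C)=O>>C=[C:9]=[C:8]=[C:3]([C:4](C)=O)[NH2:2]`. The steps of one class all share one pattern of changing bonds between the same elements; in this step a carbon-carbon bond forms, a carbon-carbon bond breaks, a carbon-carbon single bond becomes a double bond and a carbon-nitrogen double bond becomes a single bond; the members are steps that start from one molecule, taken from a public data set and computed anew. Of a structure only the changing bonds, and which of them have an atom in common, decide on membership; 10 non-hydrogen atoms is the largest member's size. Reading the labels across the arrow, the acetyl group shifts from C8 to the neighbouring C3: C4-C3 forms and C4-C8 breaks. At the saddle point, the reacting atoms C3, C4 and C8 make a three-membered ring, with N2 and C9 outside it. C3-N2 drops to a single bond and C3-C8 rises to a double bond. New in `C=[C:9]=[C:8]=[C:3]([NH2:2])[C:4](C)=O` is an unbroken chain of three double bonds running from the methylene carbon through C9 and C8 to C3, and C3 now bears the acetyl group and an uncharged amino group. Geometries from B3LYP-D3(BJ)/def2-SVP; on them electronic energies in the gas phase, barriers from the minimum at the reactant end of the path. This step's barrier is 31.4 kcal/mol at B3LYP/def2-SVP and 31.8 kcal/mol at B3LYP-D3(BJ)/def2-SVP: it moves by +0.4 kcal/mol. Its class, 137 steps computed alike, has a median of +0.2 kcal/mol for that change, with eight of ten from -0.4 kcal/mol to +0.6 kcal/mol: this step lies inside that span. In the median the class hardly moves, by +0.2 kcal/mol: what matters is the allowance; the barrier at B3LYP-D3(BJ)/def2-SVP of a next step computed alike is estimated by its barrier at B3LYP/def2-SVP with the class's median added, give or take 0.6 kcal/mol: in the class itself that held for eight of ten or more of the steps. This step's own barriers, 31.4 kcal/mol at B3LYP/def2-SVP and 31.8 kcal/mol at B3LYP-D3(BJ)/def2-SVP, differ by 0.4 kcal/mol; once the median is added the distance is 0.2 kcal/mol (the sum: 31.6 kcal/mol): within the allowance. This step is one of the 137 steps counted.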